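Two bonds change in `Clc1c(S(=O)(Nc2c3c(n(nc3OC)C)[n:4]cn2)=O)cccc1Cl.C[CH2:3][Br:2]>>C[CH2:3][n+:4]1cnc(NS(=O)(=O)c2cccc(c2Cl)Cl)c2c1n(nc2OC)C.[Br-:2]`: N4-C3 forms and C3-Br2 breaks. In the substrate, N4 is a ring nitrogen with two ring neighbours and no substituent, and C3 is the methylene carbon of the bromoethane, bonded to Br2. In the products, N4 bears an ethyl group and a formal positive charge, and Br2 stands alone as bromide. The drawing shows a halide displacement at carbon by a pyridine-type nitrogen.

One saddle point lies between the two sides. How high is it? Does its height stay one number when the kind of energy changes? Does it stay one number when the count begins somewhere else?

Take the height first. Here, counting starts at the separate molecules, with gas-phase electronic energy, unless noted. The source of both energies and geometries is OrbMol v2 (a neural network potential). The step then has a barrier that comes to 34.1 kcal/mol above the separated molecules, in electronic energy. One initial conformer stands behind the barrier.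

What becomes of that number in free energy? The treatment of low modes after Grimme places each vibration's entropy between that of a harmonic oscillator and that of a free rotor, the softer the vibration the closer to the rotor, while zero-point energy and enthalpy stay harmonic. With that treatment, the step has a barrier that comes to 47.5 kcal/mol above the separated molecules, in free energy (298 K and 1 atm, Grimme's treatment of low modes). The barrier from the isolated molecules rises by 13.4 kcal/mol once free energy takes the place of electronic energy.

From where is the barrier counted: from the separated molecules, or from the minimum that the substrate and the bromoethane form with each other? The second count gives a barrier that comes to 36.8 kcal/mol above the complex of both partners, in electronic energy. The electronic barrier is 2.7 kcal/mol higher from the complex of the two partners than from the separate molecules. The free-energy counterpart is a barrier that comes to 38.5 kcal/mol above the two partners' complex, in free energy. The potential was built to copy ωB97M-V in def2-TZVPD.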